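`c1c[cH:3]c([NH2:1])[nH]1`

Two bonds change in this step: C3-H3 breaks and N1-H3 forms. That is the whole step on the bond list. The starting molecule is `c1c[cH:3]c([NH2:1])[nH]1`, a five-membered ring holding one ring nitrogen with its own hydrogen, and an amino group N1 on the ring carbon next to that nitrogen. C3 is the ring carbon on the other side of that amino-bearing carbon, and it carries H3. The product is `C1=[C:3]=C([NH3+:1])N[CH-]1`. As drawn, N1 now has three hydrogens and a formal positive charge, a ring carbon next to the ring nitrogen has a formal negative charge, and C3 has two double bonds, one to each of its ring neighbours. Full reaction for reference: `c1c[cH:3]c([NH2:1])[nH]1>>C1=[C:3]=C([NH3+:1])N[CH-]1`.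

H3 travels from C3 to N1, and these two atoms are linked through one carbon between them. At the saddle point the reacting atoms form a ring of four atoms. The saddle point and the minima on both sides were optimised at B3LYP-D3(BJ)/def2-SVP; the two other levels are single points on those geometries.

Questions for later me. How high is the climb for this hydrogen transfer? How does the number move when the level is changed? And where does the product end of the path lie?

Convention before any energy: what follows is electronic energy at B3LYP-D3(BJ)/def2-SVP in the gas phase wherever nothing else is named, with each barrier counted from the minimum at the reactant end of the path.

Shifts come before the absolute values. For the first of the two single-point levels, going from B3LYP-D3(BJ)/def2-SVP to M06-2X/def2-TZVP//B3LYP-D3(BJ)/def2-SVP, in electronic energy in the gas phase, moves the barrier, counted from the minimum at the reactant end of the path, by 0.6 kcal/mol, which counts as about the same. For the second, going from B3LYP-D3(BJ)/def2-SVP to ωB97M-V/def2-TZVP//B3LYP-D3(BJ)/def2-SVP, in electronic energy in the gas phase, moves the barrier, counted from the minimum at the reactant end of the path, by 0.4 kcal/mol, which counts as about the same.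

Now the barriers themselves, same order of levels: with the saddle point and the minima on both sides kept as optimised at B3LYP-D3(BJ)/def2-SVP, the barrier in electronic energy above the minimum at the reactant end of the path in the gas phase comes to 88.8 kcal/mol at B3LYP-D3(BJ)/def2-SVP, 89.4 kcal/mol at M06-2X/def2-TZVP and 88.4 kcal/mol at ωB97M-V/def2-TZVP.

Then the reaction energies, kept apart from the barriers. At the geometry's own level the calculation gives a reaction energy of 85.5 kcal/mol in electronic energy between the minima at the two ends of the path at B3LYP-D3(BJ)/def2-SVP in the gas phase. Next the calculation gives a reaction energy of 83.5 kcal/mol in electronic energy between the minima at the two ends of the path at M06-2X/def2-TZVP//B3LYP-D3(BJ)/def2-SVP in the gas phase. The remaining single point gives a reaction energy of 82.6 kcal/mol in electronic energy between the minima at the two ends of the path at ωB97M-V/def2-TZVP//B3LYP-D3(BJ)/def2-SVP in the gas phase.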